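The forecaster could see the structures, the bonds that change, the level and the medium, and it could see no number of the calculation. The reaction as drawn is `c1c(C(N[C@@H]2CNCC[C@H]2c2ccc(cc2)Cl)=O)oc(c1)-c1n(nc[c:2]1[Cl:1])C.c1cc(F)cc[c:8]1[O-:5]>>N1CC[C@H]([C@H](NC(=O)c2oc(-c3n(C)nc[c:2]3[O:5][c:8]3ccc(cc3)F)cc2)C1)c1ccc(cc1)Cl.[Cl-:1]`. The drawing shows an attack by an anionic nucleophile on an aromatic carbon that carries a halogen. The substrate holds a five-membered ring with two adjacent nitrogens, one of them methylated. Chlorine is bonded to C2 of this ring, and the neighbouring ring carbon bears a furan ring, which carries an amide on its other side. The 4-fluorophenoxide has its formal negative charge on O5, which is bonded to C8. Two bonds change as drawn: C2-O5 forms and C2-Cl1 breaks. In the product O5 links C2 and C8, and chloride is the second product.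

The forecaster reasoned that C2 was a poor electrophilic site because the pyrrole-like nitrogen would feed density into this ring position. It reasoned that neither ring nitrogen could take up negative charge from attack at this carbon. It expected only modest delocalisation into the furan ring and its amide carbonyl. The forecaster judged the phenoxide a rather weak, delocalised nucleophile. It reasoned that ion-dipole contact with the substrate could stabilise the anion in the gas phase. It expected the disruption of the ring's aromatic character to leave the electronic barrier above the separated species. It also reasoned that bringing two molecules together would add a cost in free energy. The forecaster concluded with a single figure for the barrier. The forecaster argued that a ring with a poor hold on charge would need the new bond substantially formed at the transition state. It expected C2-O5 to be somewhat longer than a finished aryl ether bond. It expected C2-Cl1 to be considerably stretched there.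

The coordinates and energies were produced by a neural network potential named OrbMol v2. Throughout, the scale is gas-phase free energy (low modes treated after Grimme, 298 K, 1 atm), from the isolated molecules. The step has a reaction energy of -12.4 kcal/mol between the separated, relaxed molecules of both sides. It faces a 21.2 kcal/mol barrier. The blind guess of 32.0 kcal/mol for the barrier proved 10.8 kcal/mol too high. A single initial conformer stands behind the barrier.

For the bonds, the charges and the Wiberg bond orders are those of GFN2-xTB. Around C2 and O5 the computation yields a C2-O5 bond order of 0.52 at the saddle, a C2-Cl1 bond order of 0.87 and a C8-O5 bond order of 1.17. On the two partners, the substrate has taken up electron density at the transition state, and the 4-fluorophenoxide has given up electron density at the transition state.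

In the geometry, the new bond shows a C2-O5 distance of 1.73 Å at the saddle point; the forecast of 1.80 Å for C2-O5 turned out 0.07 Å too long. The finished ether link has a C2-O5 length of 1.38 Å at the path's end. The substrate has C2-Cl1 of length 1.71 Å at the path's reactant end. Next comes C2-Cl1 measuring 1.80 Å at the transition state. For the leaving chlorine, the guess of 2.20 Å for C2-Cl1 lay 0.40 Å too long. The potential imitates ωB97M-V in def2-TZVPD. The energy of the saddle point was lowered by three tenths of a kcal/mol, a shift fitted to DFT on similar steps.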